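Bonds to make and break in `Cl[C:6]([CH:7]=[CH2:2])=[CH2:4].c1csc([CH:5]=[O:9])c1>>Cl[C:6]1=[CH:7][CH2:2][C@H:5](c2cccs2)[O:9][CH2:4]1`: C2-C5 forms and C4-O9 forms. The step drawn here, read from left to right, is a hetero-Diels-Alder reaction of a diene with a heterodienophile.

The left side is two molecules. The diene `Cl[C:6]([CH:7]=[CH2:2])=[CH2:4]` is a butadiene carrying one chlorine, on C6, an inner carbon of the four-carbon chain; its double bonds run between C2 and C7 and between C6 and C4, and the chain ends, C2 and C4, are both plain methylene carbons. The heterodienophile `c1csc([CH:5]=[O:9])c1` is an aldehyde of thiophene: C5 is the formyl carbon, double-bonded to O9, and the formyl group stands on the thiophene ring at a carbon next to sulfur. The right side is one molecule, `Cl[C:6]1=[CH:7][CH2:2][C@H:5](c2cccs2)[O:9][CH2:4]1`, built on a six-membered ring holding one oxygen. In that ring O9 stands between C5 and C4. C2-C7 drops to a single bond, C6-C4 drops to a single bond, and C5-O9 drops to a single bond. C7-C6 rises to a double bond, and the chlorine-bearing C6 is one end of it. The product is drawn with one configuration at C5, which bears the thienyl ring and a hydrogen.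

For both reaction energies the reactant side's energy is taken off the product side's: a difference between the separate, relaxed molecules of the two sides; a single level serves throughout, B3LYP-D3(BJ)/def2-SVP in the gas phase, for geometries and harmonic frequencies too; throughout this class two molecules become one; each species counts as an ideal gas at 1 atm, 298.15 K. For this step the calculation gives a reaction energy of -21.4 kcal/mol in electronic energy and of -3.0 kcal/mol in free energy: its correction is +18.4 kcal/mol. +14.5 kcal/mol is the entropy term by itself: two freely moving molecules have become one, which trades translation and rotation for vibration; the remaining +3.9 kcal/mol of the correction comes from zero-point energy and thermal enthalpy. Leaving the class aside and counting all 22,021 computed steps in which two molecules become one, none larger than 28 non-hydrogen atoms, the median correction is +18.1 kcal/mol, four in five from +16.1 kcal/mol to +19.7 kcal/mol; where no class is known, add 18.1 kcal/mol to the electronic reaction energy and keep a margin of 2.0 kcal/mol. That margin comes from the classes counted, most of them cycloadditions, and does not hold for every class: many steps that join two molecules add only about 15 kcal/mol. The 648 steps counted for this class have their median correction at +18.7 kcal/mol, and four in five of the corrections lie between +17.1 kcal/mol and +19.4 kcal/mol; this step lies inside that range. The class's rule gives a further step's reaction energy in free energy as its electronic reaction energy plus 18.7 kcal/mol, give or take 1.6 kcal/mol, that range's farthest reach from its median; a margin here is on the correction alone, not on the reaction energy's own accuracy. For this step the count of molecules alone leads to -3.3 kcal/mol, the calculation to -3.0 kcal/mol: a gap of 0.3 kcal/mol, inside the count's margin of 2.0 kcal/mol. With the class's median instead, -21.4 kcal/mol plus 18.7 kcal/mol makes -2.7 kcal/mol, 0.3 kcal/mol away from the computed -3.0 kcal/mol, inside the class's margin of 1.6 kcal/mol; here the two rules come equally near.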